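How high is the barrier for this ring closure, and what does its transition state look like?

Let us begin with a forecaster who had the structures, the bonds that change, the level and the medium to work from. What it could not see was any number of the calculation: no energy, no distance, nothing from the path itself. The reaction that lay in front of it is this one: `Cl[C:4](/[CH:6]=[CH:9]/CCC[CH:5]=[CH2:8])=[CH2:7]>>Cl[C:4]1=[CH:6][C@@H:9]2CCC[C@@H:5]2[CH2:8][CH2:7]1`

Read along the chain from C7. C7 is doubly bonded to C4, C4 carries the chlorine and is singly bonded to C6, and C6 is doubly bonded to C9. From C9, three methylene groups run to C5, and C5 is doubly bonded to the terminal carbon C8. Two bonds form, C9-C5 and C7-C8. C6-C4 rises to a double bond, while C9-C6, C4-C7 and C5-C8 each drop to a single bond. The product is drawn with a five-membered ring fused to a six-membered ring, and the chlorine stands on a carbon of the double bond in the six-membered ring.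

The step drawn here, read from left to right, is an intramolecular Diels-Alder reaction.

So what could be said from that alone? The forecaster reasoned that neither the diene nor the terminal alkene was electronically activated. It judged the chlorine a weak influence on a carbon that formed no bond. The barrier should therefore resemble that of an unactivated diene and a simple alkene. The forecaster expected dispersion and the short tether to lower that barrier a little. Turning to the two new bonds, the forecaster reasoned that the tether would pull C9 and C5 together, so C9-C5 should be the shorter forming bond. It expected C7-C8 to be the longer one, further from the grip of the tether. The forecaster concluded that the transition state would be central on the path.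

Keep those guesses in mind, and we will take the results one item at a time. The height of the climb is the natural place to start, and energies are given in electronic energy at B3LYP-D3(BJ)/def2-TZVP//B3LYP-D3(BJ)/def2-SVP in the gas phase and a barrier is counted from the minimum at the reactant end of the path, unless something else is named. For this step the calculation gives a 21.2 kcal/mol barrier at B3LYP-D3(BJ)/def2-TZVP//B3LYP-D3(BJ)/def2-SVP in the gas phase, in electronic energy, above the minimum at the reactant end of the path. The blind forecast of 24.0 kcal/mol for the barrier in electronic energy above the minimum at the reactant end of the path at B3LYP-D3(BJ)/def2-TZVP//B3LYP-D3(BJ)/def2-SVP in the gas phase turned out 2.8 kcal/mol too high. Beyond the saddle point the path ends with a reaction energy of -33.7 kcal/mol at B3LYP-D3(BJ)/def2-TZVP//B3LYP-D3(BJ)/def2-SVP in the gas phase, in electronic energy, between the minima at the two ends of the path.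

Now for the geometry of the saddle point, where the ring fusion is cis. Along the path the bonds change in one stage. The optimised structure has C9-C5 measuring 2.35 Å at the transition state. The forecast of 2.18 Å for C9-C5 turned out 0.17 Å too short. For the other new bond the same structure shows C7-C8 measuring 2.16 Å. The forecast of 2.32 Å for C7-C8 turned out 0.16 Å too long. Put side by side, C7-C8 at the transition state, 2.16 Å, is shorter than C9-C5, 2.35 Å. The finished bonds stand at C9-C5 measuring 1.55 Å at the product end of the path and C7-C8 measuring 1.53 Å.

Two further quantities help with the look of the transition state, and the charges are IAO charges and the bond orders are of Wiberg's kind, in the IAO basis, at B3LYP-D3(BJ)/def2-SVP. The new bonds show C9-C5 with a bond order of 0.30 at the transition state and C7-C8 with a bond order of 0.41. The three bonds drawn double on the open chain stand with C9-C6 with a bond order of 1.51, C4-C7 with a bond order of 1.45 and C5-C8 with a bond order of 1.52. The single bond at the centre of the diene shows C6-C4 with a bond order of 1.35. Charges can be read at the terminal carbons, where the calculation has C7 with a charge of -0.31 e at the reactant end of the path and C7 with a charge of -0.26 e at the transition state. The other terminal carbon shows C8 with a charge of -0.29 e at the reactant end of the path and C8 with a charge of -0.26 e at the transition state.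

How far along the path, then, does the saddle point stand? C9-C5 stands at 31% of its change in bond order, and C7-C8 stands at 41% of its change in bond order. On average the two forming bonds stand at 36% of their change in bond order, with a synchronicity of 0.86 at the transition state. The blind forecast that the transition state would be central does not hold: the transition state is early. B3LYP-D3(BJ)/def2-TZVP puts this step's reaction energy too high: on the same geometries ωB97M-V/def2-TZVP gives -42.0 kcal/mol.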